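What can be said before any energy is known? The diene `[CH2:8]=[CH:5]/[CH:3]=[CH:1]/SC` carries a methylthio group on C1, one of its two termini, while the other terminus, C8, is a plain methylene end. Its partner `[CH2:6]=[CH2:7]` bears only hydrogens on C6 and C7. C8-C6 forms and C1-C7 forms, so a six-membered carbon ring closes in `CS[C@H:1]1[CH:3]=[CH:5][CH2:8][CH2:6][CH2:7]1`, with the sulfur group on a ring carbon that has become tetrahedral. C5-C3 rises to a double bond, and C5-C8, C1-C3 and C6-C7 each drop to a single bond.

How high should the saddle point lie? The forecaster reasoned that the sulfur lone pair would raise the diene's highest occupied orbital only weakly. It reasoned that the alkene partner has no acceptor group to profit from this, so the barrier was expected to lie only slightly under that of the unsubstituted parent case. For the reaction energy, the forecaster argued that trading two pi bonds for two sigma bonds should release a great deal of energy. It thought that the lost conjugation of the diene and of the sulfur group would take a little of that back.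

A number needs its convention: the level is ωB97M-V/def2-TZVP//B3LYP-D3(BJ)/def2-SVP in the gas phase and the energies are given in electronic energy, unless something else is named; a barrier is counted from the separated molecules. With that fixed, the saddle point shows a barrier in electronic energy above the separated molecules at ωB97M-V/def2-TZVP//B3LYP-D3(BJ)/def2-SVP in the gas phase that comes to 21.5 kcal/mol. On the height of the climb, the blind forecast of 22.0 kcal/mol for the barrier in electronic energy above the separated molecules at ωB97M-V/def2-TZVP//B3LYP-D3(BJ)/def2-SVP in the gas phase came out 0.5 kcal/mol too high, which counts as a hit. Across the whole step the calculation finds a reaction energy in electronic energy between the separate, relaxed molecules of the two sides at ωB97M-V/def2-TZVP//B3LYP-D3(BJ)/def2-SVP in the gas phase that comes to -46.7 kcal/mol. The blind forecast of -38.0 kcal/mol for the reaction energy in electronic energy between the separate, relaxed molecules of the two sides at ωB97M-V/def2-TZVP//B3LYP-D3(BJ)/def2-SVP in the gas phase came out 8.7 kcal/mol too high.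

Is that the only barrier this saddle point has? The kind of energy comes next. Zero-point energy is the vibrational energy that a molecule keeps even in its lowest state. Including it yields a barrier in electronic energy with zero-point energy above the separated molecules at ωB97M-V/def2-TZVP//B3LYP-D3(BJ)/def2-SVP in the gas phase that comes to 24.1 kcal/mol. The next kind brings a barrier in enthalpy above the separated molecules at ωB97M-V/def2-TZVP//B3LYP-D3(BJ)/def2-SVP in the gas phase that comes to 22.6 kcal/mol. What of free energy? The harmonic treatment leads to a barrier in free energy (harmonic, 1 atm) above the separated molecules at ωB97M-V/def2-TZVP//B3LYP-D3(BJ)/def2-SVP in the gas phase that comes to 36.4 kcal/mol. Which treatment of low modes, and which standard state? Changing both leaves a barrier in free energy (low modes after Grimme, 1 M) above the separated molecules at ωB97M-V/def2-TZVP//B3LYP-D3(BJ)/def2-SVP in the gas phase that comes to 34.3 kcal/mol.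

From where is the count taken? The two partners can form a complex, and from that starting point the same saddle point has a barrier in electronic energy above the complex of the two partners at ωB97M-V/def2-TZVP//B3LYP-D3(BJ)/def2-SVP in the gas phase that comes to 22.8 kcal/mol. At the level of the geometries, counted from the complex of the two partners the barrier in electronic energy at B3LYP-D3(BJ)/def2-SVP in the gas phase is 2.1 kcal/mol higher than counted from the separated molecules. The depth of the complex is no sharp number here: in a double-zeta basis close partners borrow each other's basis functions, and that lowers both the complex and the transition state by a few kcal/mol against the separated molecules.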